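A: How high is the barrier for this ruthenium step?

B: Let us read the drawing before we come to any figure. `[Ru:6]<-1([Cl:1])([Cl:4])(<-[P](C2CCCCC2)(C2CCCCC2)C2CCCCC2)(<-[CH2:3]=[CH:5]1Cc1c(-c2ccc(cc2)OC)[nH]c2nccnc21)=[CH:2]c1ccc(F)cc1>>[Ru:6]1([Cl:1])([C@H:2]([CH2:3][C@H:5]1Cc1c([nH]c2nccnc12)-c1ccc(OC)cc1)c1ccc(cc1)F)(<-[P](C1CCCCC1)(C1CCCCC1)C1CCCCC1)[Cl:4]`

A: What sits on the metal?

B: At the start Ru6 carries tricyclohexylphosphine and two chloride ligands. The phosphorus carries three cyclohexyl rings, and the chlorides are Cl1 and Cl4.

A: And the carbon ligands?

B: C2 is bonded to Ru6 and carries a fluorophenyl group. C3 is a terminal methylene carbon joined to C5, and C5 carries a methylene link to a fused pair of rings, a pyrrole and a pyrazine. The pyrrole in turn bears a methoxyphenyl group.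

A: What kind of step is this?

B: The step is the closure of a four-membered ring from a ruthenium carbene and a bound alkene.

A: Which atoms move?

B: As drawn, C2-C3 forms; the side-on hold of the alkene gives way to a bond from C5 to Ru6. The final drawing therefore shows a ring of Ru6, C2, C3 and C5, with stereo marks at C2 and C5.

A: Is C3 cut off from the metal in that final form?

B: It is not drawn, but at the end C3 is in contact with Ru6.

A: Which spin state applies?

B: The complex was taken as a singlet throughout.

A: And what gave the shapes and the energies?

B: A neural network potential named OrbMol v2 gave both geometries and energies; OrbMol v2 approximates ωB97M-V/def2-TZVPD; a small network taught at that level on similar steps corrected geometries and energies alike.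

A: Then walk me through the shapes. What happens to the alkene carbons?

B: C5-C3 passes from 1.36 Å through 1.43 Å at the top of the barrier to 1.60 Å.

A: And the carbon that carries the fluorophenyl group?

B: At the top of the barrier Ru6-C2 comes to 1.87 Å; it is 1.84 Å in the starting form and 1.98 Å in the final form. C2-C3 is 1.99 Å at the top of the barrier and 1.55 Å in the final form.

A: How do the alkene carbons sit against the metal?

B: Ru6-C5 is 2.09 Å at the top of the barrier and 1.94 Å in the final form. Ru6-C3 goes from 2.24 Å at the top of the barrier to 2.21 Å in the final form.

A: What do the chlorides do across the three points?

B: The angle Cl4-Ru6-Cl1 reads 171° at the top of the barrier, against 170° in the starting form and 177° in the final form.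

A: Now back to my opening question. Which energy scale are we using?

B: Barriers count from the starting minimum, in gas-phase electronic energy.

A: And the figure for this step?

B: The step passes over a 2.8 kcal/mol barrier.

A: How many conformers of the start count here?

B: A single initial conformer lies behind the barrier.

A: Where does the end lie?

B: The end lies 2.9 kcal/mol below the start.

A: What is contained in these energies?

B: Zero-point energy is left out of the electronic energies.

A: How firm are these barriers against the error of the method?

B: In one direction, forward or back, the barrier is near the error of the method.

A: Does the rest of the cycle appear in this calculation?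

B: The remaining steps of the cycle were left out.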